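In `C[C:3]#[N+:2][CH-:8]/[C:6](C)=[C:7](/c1cccc(Cl)c1)[CH3:9]>>C/[CH:3]=[N:2]/[CH:8]=[C:6](/C)[C:7](c1cccc(Cl)c1)=[CH2:9]`, the bonds to be made and broken are H9-C3 and H9-C9: H9-C3 forms and H9-C9 breaks. The step drawn here, read from left to right, is a [1,6] shift of hydrogen from a methyl group, cis to the dipole on the far carbon of the vinyl group, to the nitrile carbon of a C-vinyl nitrile ylide, giving a 2-azatriene.

The reactant carries formal charges on two neighbouring atoms, plus on N2 and minus on C8. N2 stands between C3 and C8, with a triple bond to C3 and a single bond to C8. C3 bears a methyl group and holds no hydrogen in the reactant. C8 bears one hydrogen and is bonded to C6, which carries another methyl group and a double bond to C7. C7 bears a benzene ring, with chlorine meta to the point of attachment, and the methyl carbon C9, which holds three hydrogens, H9 among them. The six atoms C3, N2, C8, C6, C7 and C9 form an open chain, and H9 passes from one end of that chain to the other.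

C9-C7 rises to a double bond. C6-C8 rises to a double bond. C7-C6 drops to a single bond. The triple bond at C3 becomes a double bond to N2. The product carries no formal charge; C3 now bears the former H9 beside its methyl group, and C9 is a methylene end with two hydrogens.

The geometries come from B3LYP-D3(BJ)/def2-SVP; the barriers, electronic energies in the gas phase, count from the reactant at its lowest located minimum. Between M06-2X/def2-TZVP and ωB97M-V/def2-TZVP this step's barrier moves by -1.3 kcal/mol: from 15.1 kcal/mol to 13.8 kcal/mol. The median move among 166 steps of its class computed alike is -1.0 kcal/mol; between -1.5 kcal/mol and -0.7 kcal/mol fall eight of ten moves: this step lies inside that span. The barrier at ωB97M-V/def2-TZVP of a next step computed alike is estimated by its barrier at M06-2X/def2-TZVP with the class's median added, give or take 0.5 kcal/mol: in eight of ten cases or more a counted step stayed within the allowance. If nothing is added, this step's barrier at M06-2X/def2-TZVP is 1.3 kcal/mol off the one at ωB97M-V/def2-TZVP; the class's median added gives a sum of 14.1 kcal/mol, 0.3 kcal/mol away: within the allowance. This step belongs to the 166 steps counted.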